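How high is the barrier for turning this amide about its central bond? The drawing comes first: `COc1ccc(cc1)C1OC[C@H:4]([N:5]=1)[C:9](=[O:8])[NH:6][c:1]1c(ccc[cH:7]1)[OH:3]`. A methoxyphenyl group sits on the oxazoline ring, whose N5 is bonded to the ring carbon that carries the methoxyphenyl group, and whose C4 carries the carbonyl carbon C9. The motion is a turn about the bond from carbon to nitrogen in an N-aryl amide. The moving part is C9-N6, joining the carbonyl carbon to N6, which holds H6 and the phenol ring through C1, with the hydroxyl O3 on the ring carbon beside C1. The geometries and energies were computed with OrbMol v2 (a neural network potential). At the start C1 stands on the side of O8, and at the end H6 does.

The forecaster saw the structures, the kind of step and a remark on the starting form, and no number. The forecaster took the start for the ordinary secondary amide arrangement, held in place by O3 donating to O8 and by H6 leaning toward N5. It reasoned that turning about C9-N6 broke the nitrogen's donation into the carbonyl, and that the aryl ring's competition for the same electrons made an anilide somewhat easier to turn than an alkyl amide. Losing the contact from O3 to O8 on the way up pushed its estimate back up. It pictured the axis stretching toward a single bond at the transition state, with nitrogen going pyramidal. At the end it placed the aryl ring beside C4, crowded and twisted out of plane, with the O3 to O8 contact gone. It thought the hydroxyl might partly recover by reaching N5, which softened the penalty for that uphill end.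

Now the calculation. The measure is gas-phase electronic energy, from the first minimum, if nothing else is said. Here the answer is a barrier of 19.8 kcal/mol in electronic energy. One starting conformer stands behind the barrier. The forecast of 17.0 kcal/mol for the barrier in electronic energy lay 2.8 kcal/mol too low. Thermal terms give 19.3 kcal/mol as the free energy of activation at 298 K and one atmosphere (low modes after Grimme). Add to that a return barrier of 14.1 kcal/mol in electronic energy. The step ends 5.7 kcal/mol above its start in electronic energy. On end minus start in electronic energy the forecaster said 5.5 kcal/mol, which is 0.2 kcal/mol too low. In free energy at 298 K the end lies at 6.0 kcal/mol against the start. OrbMol v2 imitates ωB97M-V with def2-TZVPD.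

Time to walk the path atom by atom, beginning with the bond that carries the motion. At the start C9-N6 is 1.35 Å, at the saddle point 1.44 Å, at the end 1.37 Å. On the axis at the saddle point the forecaster said 1.43 Å, which is 0.01 Å too short. The carbonyl carbon's other bond goes in the notes next. C9-C4 is 1.53 Å at the start, 1.52 Å in the transition structure and 1.52 Å at the end. C4-C9 turns as well on the way. Nitrogen gets its own line. The total of the bond angles around N6 goes from 360° at the start to about 340° in the transition state and to 357° at the end. Torsions tell the story of the two groups on N6. The torsion O8-C9-N6-H6 is about 175° at the start, 68° in the transition state and about 0° at the end. The torsion angle O8-C9-N6-C1 passes from about 0° at the start to -60° in the transition state and to about 160° at the end. At the transition state both groups on N6 lean toward O8, one on each face of the carbonyl plane. Then come the contacts around H6, which tie the amide to both neighbouring rings. The contact H6···N5 goes from 2.1 Å through 3.8 Å in the transition state to 3.9 Å. The contact H6···O3 runs from 2.2 Å through 2.2 Å at the saddle point to 3.3 Å. At the start O3 thus lies beside H6 and away from O8, so the forecaster's guess that O3 donates to O8 there did not hold. The phenol ring has its own part in the journey. A turn about N6-C1 comes with the motion. The departure from flat about N6-C1 reads about 35° in the transition state, against about 5° at the start and about 50° at the end. One loose end stays on the page for another day. Only one of the two ways over the top was followed.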